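Begin at the reactant end of the path, where no bond has started to change and you have two separate molecules in front of you. With its labels, the reaction reads `C[c:6]1[n:4][cH:11][cH:9][n:1][n:8]1.CNC(=O)[CH:5]=[CH2:2]>>CNC(=O)[C@H:5]1[C@@H:9]2[CH:11]=[N:4][C@@:6](C)([N:8]=[N:1]2)[CH2:2]1`.

What is the left-hand molecule, `C[c:6]1[n:4][cH:11][cH:9][n:1][n:8]1`? It is a six-membered ring of three nitrogens and three carbons. Walk around it and you meet C6, N4, C11, C9, N1, N8 and then C6 again. And the other partner, `[CH2:2]=[CH:5]C(=O)NC`? It is an alkene with C5 and C2 as its two carbons, and it carries an amide group at one end. The right-hand side, `CNC(=O)[C@@H]1C[C@@]2(C)N=C[C@@H]1N=N2`, is a single molecule made from both. The step drawn here, read from left to right, is a Diels-Alder reaction of an azine with an alkene.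

Now, which atoms meet? Look at C6 and C9, which stand across the ring from each other, with N4 and C11 on one side and N8 and N1 on the other. Two bonds form: C6-C2 and C9-C5. Does any bond break outright? None does; every other change here is a change of bond order. The alkene bond C2-C5 drops to a single bond. In the ring, C6-N8, N1-C9, C6-N4 and C11-C9 each drop to a single bond. N8-N1 rises to a double bond, and so does N4-C11.

What do you get, then? Count the links between C6 and C9 in the product. There are three bridges of two atoms each: N8 and N1, N4 and C11, C2 and C5.

What does each reacting atom bear? C6 carries a methyl group and has N4 and N8 as its ring neighbours. C9 carries a hydrogen and has N1 and C11 as its ring neighbours. C5 carries a hydrogen and the carbonyl carbon of the amide, whose nitrogen bears a methyl group. C2 is a plain methylene end with two hydrogens. So the methyl-bearing C6 pairs with the methylene end C2, and the hydrogen-bearing C9 pairs with the amide-bearing C5. In the product, C6 is a carbon with four bonds to non-hydrogen atoms: the methyl carbon, N4, N8 and C2.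

How far a bond has come means the share that it has made of its change in Wiberg bond order between the path's two ends; energies are electronic, at B3LYP-D3(BJ)/def2-SVP, in the gas phase, counted from the complex of the two partners. The step has a barrier of 21.9 kcal/mol and a reaction energy of -7.3 kcal/mol. At the saddle point C6-C2 measures 2.09 Å (bond order 0.42) and C9-C5 measures 2.13 Å (bond order 0.40). There the two forming bonds have come 44% of their way on the mean; in its class, 210 steps computed alike, the median is 42% and eight of ten lie between 39% and 44%: this step lies at the upper edge of that span, within a point of its end. Halved at the median of their reaction energies, -7.0 kcal/mol, these steps show a median of 41% at the saddle points of the more downhill half and of 43% in the other half: in this class the bonds have come less far at the saddle points of the more downhill steps; this step is of the more downhill half. Three classes, computed alike and ordered by their median reaction energies, each with that median and, behind it, the median of how far the bonds have come at its saddle points: a 1,3-dipolar cycloaddition of a nitrile oxide to an alkene, 1,461 steps: -34.6 kcal/mol, 26%; a transfer of two hydrogens from an amine borane to a carbonyl group, 97 steps: -15.3 kcal/mol, 38%; this step's class, 210 steps: -7.0 kcal/mol, 42%. Eight of ten or more of the steps of this step's class keep within 3 points of its median; allow for as much on a next step of the class; less far the more downhill that next step is. For steps of this kind the more reliable ωB97M-V/def2-TZVP puts the reaction energy about 6 kcal/mol lower than B3LYP-D3(BJ)/def2-SVP does, which would make it about -13 kcal/mol for this step. At ωB97M-V/def2-TZVP the median reaction energy for this step's class would be about -13 kcal/mol in place of -7.0 kcal/mol. At ωB97M-V/def2-TZVP the median reaction energy for the 1,3-dipolar cycloaddition of a nitrile oxide to an alkene would be about -45 kcal/mol in place of -34.6 kcal/mol.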